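Which bonds have to be made and which broken in `c1cc([Se:5]c2ccoc2)co1.C1CC1[C:1](=[O:4])[O:8][OH:6]>>c1cc([Se:5](c2ccoc2)=[O:6])co1.C1CC1[C:1]([OH:4])=[O:8]`? The drawing answers that much: Se5-O6 and H6-O4 have to form, O6-H6 and O6-O8 have to break. On the acid side, C1-O4 drops to a single bond and O8-C1 rises to a double bond. The step drawn here, read from left to right, is an oxidation of a selenide to the selenoxide by a peracid. Se5 keeps both of its five-membered rings, and the three-membered ring on C1 stays as drawn.

The drawing stops there. How high is the saddle point that lies between these structures? Height above what, and in which kind of energy? Does one figure answer that, or several?

Before any figure can be weighed, its convention has to be named: unless something else is named, barriers are counted from the separated molecules and given in electronic energy, in the gas phase, at ωB97M-V/def2-TZVP//B3LYP-D3(BJ)/def2-SVP. On that footing the calculation arrives at a barrier that comes to 16.4 kcal/mol above the separated molecules, in electronic energy at ωB97M-V/def2-TZVP//B3LYP-D3(BJ)/def2-SVP in the gas phase. What does zero-point energy do to that figure? The same saddle point shows a barrier that comes to 16.2 kcal/mol above the separated molecules, in electronic energy with zero-point energy at ωB97M-V/def2-TZVP//B3LYP-D3(BJ)/def2-SVP in the gas phase. And the step to enthalpy? Next comes a barrier that comes to 16.3 kcal/mol above the separated molecules, in enthalpy at ωB97M-V/def2-TZVP//B3LYP-D3(BJ)/def2-SVP in the gas phase.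

Free energy is the next thing a sceptic has to ask about, with two molecules on the reactant side set against one saddle point. Here the computed figure is a barrier that comes to 28.3 kcal/mol above the separated molecules, in free energy (harmonic, 1 atm) at ωB97M-V/def2-TZVP//B3LYP-D3(BJ)/def2-SVP in the gas phase. How does the same change look at the level of the geometries? At B3LYP-D3(BJ)/def2-SVP in the gas phase, free energy (harmonic, 1 atm) in place of electronic energy raises the barrier, counted from the separated molecules, by 11.9 kcal/mol. What remains open in the free energy is the handling of low modes. With that treatment the saddle point stands at a barrier that comes to 29.5 kcal/mol above the separated molecules, in free energy (low modes after Grimme, 1 atm) at ωB97M-V/def2-TZVP//B3LYP-D3(BJ)/def2-SVP in the gas phase. A standard state is the fixed reference concentration of each dissolved species to which a free energy is referred. Taking that reference, the saddle point lies at a barrier that comes to 26.4 kcal/mol above the separated molecules, in free energy (harmonic, 1 M) at ωB97M-V/def2-TZVP//B3LYP-D3(BJ)/def2-SVP in the gas phase. The low-mode treatment on that same reference gives a barrier that comes to 27.6 kcal/mol above the separated molecules, in free energy (low modes after Grimme, 1 M) at ωB97M-V/def2-TZVP//B3LYP-D3(BJ)/def2-SVP in the gas phase.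

All of this has been counted from the separated molecules. From where else can the count start? The two partners can form a complex, and the path starts from that minimum. Measured from it, the calculation reports a barrier that comes to 21.4 kcal/mol above the complex of the two partners, in electronic energy at ωB97M-V/def2-TZVP//B3LYP-D3(BJ)/def2-SVP in the gas phase. With the same zero, the thermal terms bring a barrier that comes to 20.8 kcal/mol above the complex of the two partners, in free energy (harmonic, 1 atm) at ωB97M-V/def2-TZVP//B3LYP-D3(BJ)/def2-SVP in the gas phase. How far apart do the two zeros lie? Counted from the complex of the two partners the barrier in electronic energy at B3LYP-D3(BJ)/def2-SVP in the gas phase is 9.4 kcal/mol higher than counted from the separated molecules. Keep basis-set superposition in mind: with a double-zeta basis, partners that sit close use each other's basis functions, so the complex and the saddle point both come out a few kcal/mol too low relative to the separated molecules.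

Where does the step lead? The step ends with a reaction energy that comes to -35.9 kcal/mol between the minima at the two ends of the path, in electronic energy at ωB97M-V/def2-TZVP//B3LYP-D3(BJ)/def2-SVP in the gas phase. The step also shows a reaction energy that comes to -33.2 kcal/mol between the minima at the two ends of the path, in electronic energy at B3LYP-D3(BJ)/def2-SVP in the gas phase.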